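A: The forecaster could see the two structures, the bonds that change, the level and the medium; it could see no number of the calculation. The step as drawn is `COC(=O)Oc1ccc[c:4]([N:8]=[N+:2]=[N-:3])[n:7]1>>COC(=O)Oc1ccc[c:4]2[n:8][n:2][n:3][n:7]12`.

B: Read it to me from the left. What is attached to what?

A: The azide group sits on C4 through N8, and its chain runs on through N2 to the terminal N3. C4 is also bonded to the ring nitrogen N7. The ring atom on the other side of N7 carries the carbonate ester group through an oxygen. On the right, a five-membered ring is fused to the six-membered ring. N7-N3 forms, and that new bond closes the five-membered ring.

B: Then give the step its name.

A: The step drawn here, read from left to right, is an azide-tetrazole ring closure.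

B: What did the forecaster make of this motion?

A: The forecaster reasoned that N3 would swing toward N7 and that the azide would bend from linear toward the shape of the ring. It thought the cyclic transition state would be held to planarity.

B: Would the carbonate ester group matter, sitting that close to N7?

A: The forecaster argued that this group would lower the lone-pair availability at N7 and that the barrier would go up somewhat.

B: And what did it picture for the new bond and the position of the transition state?

A: The forecaster expected N7-N3 to be long at the transition state, since the new sigma bond should be only partly formed there. It concluded that the transition state would be central.

B: Good, now to the calculation. Does anything sit between the two ends?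

A: The path runs in one stage.

B: How high is the climb?

A: One convention first: barriers are counted from the minimum at the reactant end of the path; unless something else is named they are given in electronic energy, in the gas phase, at ωB97M-V/def2-TZVP//B3LYP-D3(BJ)/def2-SVP. With the saddle point and the minima on both sides kept as optimised at B3LYP-D3(BJ)/def2-SVP, the barrier in electronic energy above the minimum at the reactant end of the path in the gas phase comes to 22.9 kcal/mol at B3LYP-D3(BJ)/def2-SVP, 20.8 kcal/mol at B3LYP/6-31G(d), 22.1 kcal/mol at PBE0-D3(BJ)/def2-TZVP, 24.0 kcal/mol at ωB97X-D/def2-TZVP and 22.1 kcal/mol at ωB97M-V/def2-TZVP. The blind forecast of 24.0 kcal/mol for the barrier in electronic energy above the minimum at the reactant end of the path at ωB97M-V/def2-TZVP//B3LYP-D3(BJ)/def2-SVP in the gas phase was 1.9 kcal/mol too high, which counts as a hit.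

B: And the two ends of the path, how do they compare?

A: The closure comes with a reaction energy of 1.2 kcal/mol in electronic energy between the minima at the two ends of the path at ωB97M-V/def2-TZVP//B3LYP-D3(BJ)/def2-SVP in the gas phase.

B: What do the continuum media do to the climb?

A: Taking them in turn, going from the gas phase to a conductor-like polarizable continuum model of acetonitrile at B3LYP-D3(BJ)/def2-SVP, in electronic energy, moves the barrier, counted from the reactant at its lowest located minimum, by 0.5 kcal/mol, which counts as about the same. Next, going from the gas phase to the SMD (solvation model based on density) continuum model of acetonitrile at B3LYP-D3(BJ)/def2-SVP, in electronic energy, lowers the barrier, counted from the reactant at its lowest located minimum, by 1.9 kcal/mol. Then going from the gas phase to a conductor-like polarizable continuum model of toluene at B3LYP-D3(BJ)/def2-SVP, in electronic energy, moves the barrier, counted from the reactant at its lowest located minimum, by 0.2 kcal/mol, which counts as about the same. Lastly, going from the gas phase to the SMD (solvation model based on density) continuum model of toluene at B3LYP-D3(BJ)/def2-SVP, in electronic energy, lowers the barrier, counted from the reactant at its lowest located minimum, by 1.5 kcal/mol.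

B: Back to the geometry. What length does the new bond have?

A: The optimised path has N7-N3 measuring 1.35 Å at the product end of the path and N7-N3 measuring 1.92 Å at the transition state. The forecast of 1.95 Å for N7-N3 was 0.03 Å too long, which counts as a hit. For the electrons, charges are IAO charges and bond orders are Wiberg bond orders in the IAO basis, at B3LYP-D3(BJ)/def2-SVP.

B: What do the two atoms of the new bond carry?

A: The calculation sets a charge of -0.35 e on N7 at the reactant end of the path beside a charge of -0.19 e on N7 at the transition state. At the azide end, a charge of -0.13 e on N3 at the reactant end of the path stands beside a charge of -0.08 e on N3 at the transition state.

B: And the bonds themselves?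

A: The saddle point carries an N7-N3 bond order of 0.49, with a C4-N8 bond order of 1.19 and an N2-N3 bond order of 2.04. N7-N3 has covered 41% of the way to its product bond order.

B: Where on the path does that put the saddle point?

A: The blind forecast that the transition state would be central holds: this is a central transition state.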